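Notes to self on `C[O:8][N:3](C)[CH2:6]O>>C[O:8][CH:6](O)[NH:3]C`. The forecaster thought at once of a double shift over the N3-C6 unit, with the methoxy oxygen going one direction and the hydrogen the other. Reading the drawn structures for myself: in the reactant `C[O:8][N:3](C)[CH2:6]O` the methoxy oxygen O8 sits on N3, and H6 sits on C6, the carbon that carries the hydroxyl group. In the product `C[NH:3][CH:6](O)[O:8]C` the two have swapped places. C6-O8 forms and N3-H6 forms. N3-O8 breaks and C6-H6 breaks. The reacting atoms N3, C6, O8 and H6 make a ring of four atoms at the transition state.

Now the reasoning toward the guesses. The forecaster reasoned that loosening two sigma bonds at once in a tight arrangement with poor overlap should cost a lot of energy. It thought the weakness of the nitrogen-oxygen bond would bring the cost down somewhat. The forecaster argued that the hydroxyl group on C6 and the lone pair on N3 could support iminium-like character between N3 and C6, and that this should help as well. Within the range it thought usual for steps of this type, the forecaster would therefore place the barrier toward the bottom.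

On geometry, the forecaster pictured a methoxy fragment hovering over the N3-C6 unit. It expected N3-O8 to be stretched well beyond its reactant length. It expected O8 to remain distant from C6, bridging the two atoms.

On position, the forecaster reasoned that trading a weak nitrogen-oxygen bond for a strong carbon-oxygen bond should release a great deal of energy, and that this should make the transition state reactant-like. The forecaster judged that the long forming carbon-oxygen contact would point the same direction. It thought the extensive cleavage of N3-O8 might pull the picture toward the middle, but the guess it committed to was early.

The RGD1 data set reports no path followed from this saddle point at a DFT level; it assigned the saddle point to this reaction with a trained classifier. The saddle point and the energies are the set's: electronic energies at B3LYP-D3/TZVP in the gas phase, each side as the set optimised it. Ours, at B3LYP-D3(BJ)/def2-SVP on the set's geometries, are the bond orders (Wiberg, IAO basis) and the IAO charges.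

Geometry comes next in these notes, beginning with the breaking bond to oxygen. The optimised saddle point has N3-O8 measuring 2.12 Å at the transition state. For this bond, the forecast of 2.10 Å for N3-O8 is 0.02 Å shorter than the calculated value and counts as a hit. The forming bond to oxygen appears as C6-O8 measuring 2.20 Å. The forecast of 2.20 Å for C6-O8 is exactly the calculated value and counts as a hit. For the hydrogen, the same structure shows C6-H6 measuring 1.40 Å and N3-H6 measuring 1.40 Å.

Then the energies. The calculation gives a barrier above the reactant that comes to 78.6 kcal/mol. On the height, the blind forecast of 70.0 kcal/mol for the barrier lies 8.6 kcal/mol under the calculated value. Between the two sides the data set has a reaction energy of -36.1 kcal/mol. The way back has a 114.7 kcal/mol reverse barrier above the product.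

Finally, how far has each bond come, judged by bond order? For the two breaking bonds: N3-O8 has made 69% of its change in bond order at the transition state, and C6-H6 has made 58% of its change in bond order. For the two forming bonds: N3-H6 has made 38% of its change in bond order, and C6-O8 has made 17% of its change in bond order. Comparing the two bonds to oxygen, N3-O8 is further along than C6-O8 at the transition state. Over the whole set, the four forming and breaking bonds have made 46% of their change in bond order on average at the transition state, and the analysis assigns a synchronicity of 0.74 at the transition state. As to where the saddle point sits, the blind forecast that the transition state would be early does not hold: this is a central transition state.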